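The two reactions are `C/[N:1]=[CH:8]/[CH:2]=[C:7](/c1ccc(C(F)(F)F)cc1)[CH3:6]>>C[NH:1]/[CH:8]=[CH:2]\[C:7](c1ccc(C(F)(F)F)cc1)=[CH2:6]` and `C/[N:1]=[CH:8]/[CH:2]=[C:7](/c1cccc([N+](=O)[O-])c1)[CH3:6]>>C[NH:1]/[CH:8]=[CH:2]\[C:7](c1cccc([N+](=O)[O-])c1)=[CH2:6]`. Taken from left to right as drawn, each of the two reactions is a [1,5] sigmatropic shift of hydrogen from a methyl group, cis to the imine carbon and facing the lone pair of nitrogen, to the nitrogen of a 1-azadiene, giving a dienamine.

The single change between the two structures is the group on C7: a 4-(trifluoromethyl)phenyl group in the 4-(trifluoromethyl)phenyl member, a 3-nitrophenyl group in the 3-nitrophenyl member. On the left-hand side of each reaction stands an azadiene, a chain of N1, C8, C2 and C7, with a methyl group on N1 and the methyl carbon C6, bearing H6, on C7. On the right-hand side stands a dienamine, in which N1 bears the former H6 and C6 is a methylene end. The right-hand side has a bond that is absent on the left: H6-N1 forms. The left-hand side has a bond that is gone on the right: H6-C6 breaks. C6-C7 rises to a double bond, and so does C2-C8. C7-C2 drops to a single bond, and so does C8-N1. On both sides of each reaction the changed group is attached at C7, directly on an atom whose bonds change. The part of it that differs between the members lies further off, on the ring: the trifluoromethyl group stands para to the ring carbon bonded to C7, the nitro group meta to that carbon.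

One definition serves both members: right-hand side less left-hand side, taken between the reactant and the product, each at its lowest located minimum; neither the kind of energy nor the medium changes: each number is an electronic reaction energy in the gas phase; two reaction energies within 1.0 kcal/mol of each other are too close to call; otherwise the more negative one is named as the lower; the same structures, those optimised at B3LYP-D3(BJ)/def2-SVP, are used at both levels. Taken at B3LYP/def2-SVP, the reaction energy is 3.6 kcal/mol in the 4-(trifluoromethyl)phenyl member's case and 2.5 kcal/mol in the 3-nitrophenyl member's: a difference of 1.1 kcal/mol, and the 3-nitrophenyl member lies lower. At B3LYP-D3(BJ)/def2-SVP, 2.0 kcal/mol is computed as the reaction energy of the 4-(trifluoromethyl)phenyl member, 2.0 kcal/mol as that of the 3-nitrophenyl member: to the tenth the two values agree, too close to call. The difference, the 3-nitrophenyl member's reaction energy less the 4-(trifluoromethyl)phenyl member's, is what a formal exchange would cost or give: the 3-nitrophenyl member's reaction forwards together with the 4-(trifluoromethyl)phenyl member's backwards. Between B3LYP/def2-SVP and B3LYP-D3(BJ)/def2-SVP the shifts in reaction energy are -1.6 kcal/mol for the 4-(trifluoromethyl)phenyl member, -0.5 kcal/mol for the 3-nitrophenyl member; the difference was -1.1 kcal/mol and becomes 0.0 kcal/mol: a change of 1.1 kcal/mol. From 135 reactions of this class 163 pairs were formed and counted: signs aside, the median is 0.5 kcal/mol for a reaction energy's shift and 0.3 kcal/mol for a difference's change, and 1.1 kcal/mol bounds the change in eight pairs out of ten; of 123 pairs with a lower member at B3LYP/def2-SVP, that member is still the lower at B3LYP-D3(BJ)/def2-SVP in 104, the other one in none, and the call is too close in 19; the pairs counted for the class include this pair. If a pair is a new one of this class, no correction is applied: the difference at B3LYP/def2-SVP is taken over at B3LYP-D3(BJ)/def2-SVP, and eight times out of ten that misses by 1.1 kcal/mol or less; of the 123 ranked pairs the ranking survives in 104; a difference changes by 0.3 kcal/mol in the median, a reaction energy on its own shifts by 0.5 kcal/mol: more, though not twice as much; what is measured is the change of level, not the error of either level. For this pair the rule is off by 1.1 kcal/mol, a miss within the 1.1 kcal/mol that covers eight pairs in ten; and a ranking is possible at B3LYP/def2-SVP (the 3-nitrophenyl member lower) but not at B3LYP-D3(BJ)/def2-SVP.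

How often such an estimate holds was counted on some computed cases of the class; for further cases it may hold less often.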